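`C[SiH2:9][CH2:5]/[CH:3]=[CH:4]/c1ccc(F)cc1>>C[SiH2:9][C@H:4](c1ccc(F)cc1)[CH:3]=[CH2:5]`

`C[SiH2:9][CH2:5]/[CH:3]=[CH:4]/c1cccnc1>>C[SiH2:9][C@@H:4](c1cccnc1)[CH:3]=[CH2:5]`

The two reactions drawn here belong to one class: read from left to right, each is a 1,3-silyl shift of an allylsilane.

The single change between the two structures is the ring on C4: the 4-fluorophenyl member carries a 4-fluorophenyl group there, the 3-pyridyl member a 3-pyridyl group. In both reactants, the silicon atom Si9 bears a methyl group and two hydrogens and is bonded to the methylene carbon C5. C5 is joined to C3, and C3 is joined to C4 by a carbon-carbon double bond. In both reactions, the Si9-C4 bond forms and the Si9-C5 bond breaks. C3-C4 drops to a single bond, and C5-C3 rises to a double bond. The varied group stands directly on C4, an atom that gains a bond to Si9. The 4-fluorophenyl group is a six-membered carbon ring with fluorine para to the point of attachment. The 3-pyridyl group is a six-membered ring with one nitrogen, meta to the point of attachment. Neither the fluorine nor the nitrogen is bonded to a reacting atom. Each product is an isomer of its reactant: C4 carries Si9, the ring, one hydrogen and C3, and C3 is double-bonded to the terminal methylene carbon C5. C4 is a stereocentre in each product.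

For either member a barrier is the height above the reactant at its lowest located minimum; two barriers that lie 1.0 kcal/mol or less apart count as too close to call; the kind of energy and the medium stay the same throughout: electronic energy, in the gas phase; both levels use one set of geometries, optimised at B3LYP-D3(BJ)/def2-SVP. The 4-fluorophenyl member comes to a barrier of 45.3 kcal/mol at M06-2X/def2-TZVP, the 3-pyridyl member to one of 46.5 kcal/mol, a gap of 1.2 kcal/mol with the 4-fluorophenyl member as the lower. For the 4-fluorophenyl member the barrier at ωB97M-V/def2-TZVP is 47.1 kcal/mol, for the 3-pyridyl member it is 48.4 kcal/mol: the two lie 1.3 kcal/mol apart, and the 4-fluorophenyl member has the lower barrier. Going from M06-2X/def2-TZVP to ωB97M-V/def2-TZVP, the barrier of the 4-fluorophenyl member moves by +1.8 kcal/mol, that of the 3-pyridyl member by +1.9 kcal/mol: the gap (the 3-pyridyl member's barrier less the 4-fluorophenyl member's) goes from +1.2 kcal/mol to +1.3 kcal/mol and so moves by 0.1 kcal/mol. Taking the counted pairs of the class together, 245 pairs of 186 reactions, 1.4 kcal/mol is the median size of a barrier's move and 0.2 kcal/mol that of a gap's; eight of ten gaps move by 0.6 kcal/mol or less; 153 of the pairs have a gap that is called at M06-2X/def2-TZVP: at ωB97M-V/def2-TZVP the order is kept in 140 of these, turned round in none and too close to call in 13; this pair is one of those counted. With a further pair of the class in view, the gap at M06-2X/def2-TZVP stands for the gap at ωB97M-V/def2-TZVP, give or take 0.6 kcal/mol in eight cases of ten; a barrier by itself moves by 1.4 kcal/mol in the median, at least twice as far as a gap (0.2 kcal/mol); these numbers leave aside how near either level comes to the truth. Here the gap moves by 0.1 kcal/mol, which is within the allowance of 0.6 kcal/mol; the pair's order holds: the 4-fluorophenyl member has the lower barrier at M06-2X/def2-TZVP and at ωB97M-V/def2-TZVP.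

How often such an estimate holds was counted on some computed cases of the class; for further cases it may hold less often.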